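`N[C:3](=O)[N@H+:6]([O-:7])[CH3:12]>>N[C:3](=O)[NH:6][O:7][CH3:12]` is the first reaction, and `C#C[C@@:1]12C[O:8][C@@H:4]1C2>>C#C[C@@H:1]1C[O+:8]=[C-:4]C1` is the second reaction.

I read a scheme like this atom by atom, and I start on the left. C3 is the carbonyl carbon, and it also carries an amino group that is drawn the same on both sides. N6 is the nitrogen next to that carbonyl. In the reactant it has a plus charge and four bonds: to C3, to its own hydrogen, to O7 and to C12. O7 is an oxygen with a minus charge, attached to N6 and to nothing else. C12 is a methyl carbon, and at the start it hangs on N6.

The named atoms of the second reaction sit in a tighter arrangement. The reactant is a bicycle: a three-membered ring, all carbon, fused to a four-membered ring that holds the oxygen. C1 is a ring carbon that carries an ethynyl group. C4 is its neighbour, and it carries H4 and O8. H4 is the hydrogen on C4. O8 is the ring oxygen, drawn neutral, with a methylene group between it and C1. A second methylene group bridges C1 and C4. The edge shared by the two rings is C1-C4.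

Now for what changes, reading the first reaction from left to right. C12-N6 breaks and C12-O7 forms. The methyl group has walked from the nitrogen to the oxygen next door, and the oxygen stays on N6 throughout. The bond between N6 and C3 is drawn single on both sides. What stands at the end is an uncharged chain: the carbonyl carbon C3 is joined to N6, N6 carries its hydrogen and O7, and O7 carries the methyl group. A methoxy group on nitrogen is the new feature, and both drawn charges are gone. N6 has four different groups on it in the reactant, and the drawing marks its handedness. The nitrogen of the product has three bonds and carries no such mark.

The second reaction takes apart the shared edge. C1-C4 breaks. C4-H4 breaks as well, and C1-H4 forms. H4 now sits on the carbon that carries the ethynyl group, and the ethynyl group itself is drawn the same on both sides. C4-O8 rises to a double bond in the drawing. The product has one five-membered ring, holding four carbons and the oxygen. At the end O8 carries a plus charge and C4 a minus charge. C4 has lost its hydrogen and has two neighbours left, O8 and a methylene group.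

Put the two drawings next to each other and some things line up. Each one moves a group from an atom to its neighbour: a methyl group from N6 to O7, and H4 from C4 to C1. The charges run opposite ways: the first reaction starts charged and ends uncharged, the second starts uncharged and ends charged. The first reaction has six heavy atoms and no ring at either end, and the second has seven heavy atoms and goes from two rings to one.

The first reaction carries a methyl group across and the second carries a hydrogen across, and one or more of the bonds that form or break in the second reaction end at a hydrogen atom, in the first reaction none does; both start from one molecule and end as one; the two are paired because their electronic barriers lie within 5.0 kcal/mol, their heavy atoms within three, they share no molecule and are not of one class.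

Look at where the hydrogens sit in the two drawings. In the first reaction they are on the amino group, on N6 and on the methyl carbon C12, and all of them sit on the same atoms at the end. In the second reaction they are on the end carbon of the ethynyl group, on the two methylene groups and on C4, and H4 is the one that changes its carbon.

Each barrier is counted from the minimum at the reactant end of the path; all stand at ωB97M-V/def2-TZVP on geometries from B3LYP-D3(BJ)/def2-SVP in the gas phase. Zero-point and thermal terms come from a frequency calculation at B3LYP-D3(BJ)/def2-SVP, at 298.15 K.

For the first reaction, in kcal/mol: 60.0 in electronic energy, 58.2 with zero-point energy, 58.3 as an enthalpy, 58.1 as a free energy (harmonic, 1 atm), 58.0 as a free energy (low modes after Grimme, 1 M). The second reaction's barrier in kcal/mol: electronic energy 59.2; with zero-point energy 55.9; enthalpy 55.9; free energy (harmonic, 1 atm) 56.0; free energy (low modes after Grimme, 1 M) 56.0.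

Moving the standard state from 1 atm to 1 M leaves both free-energy barriers as they are: in each reaction one species goes in and one saddle point comes out. The low modes' treatment after Grimme moves the first reaction's barrier by -0.1 and the second's by 0.0 kcal/mol in the last step, apart from the standard state.

The two barriers, within 1.0 kcal/mol of each other in electronic energy, lie 2.0 kcal/mol apart in free energy (low modes after Grimme, 1 M), the first reaction's the higher. Zero-point energy gives +1.5, the step to enthalpy +0.1, the step to free energy -0.3 and the last step -0.1 kcal/mol to the first reaction's barrier less the second's: in sum +1.2 kcal/mol, from +0.8 kcal/mol in electronic energy to +2.0 kcal/mol in free energy (low modes after Grimme, 1 M); a plus raises the first reaction's barrier against the second's. The largest of the four parts is that of zero-point energy; that step leads in 74 of every 100 pairs of this kind (a hydrogen at the changing bonds in one reaction alone; both from one molecule to one) chosen as this one is, computed alike, in which one step leads at all. Adding zero-point energy moves the second reaction's barrier by -3.3 and the first reaction's by -1.8 kcal/mol: the second reaction's step is the lower.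

C4-H4 sits on the ring carbon bonded to O8 and to C1, at the junction of the two rings in the reactant of the second reaction. Counted off the drawings, the first reaction has six bonds to hydrogen at its start and the second six. The first reaction has six modes above 2,500 cm-1 in the reactant and six at the saddle point; the second has six and five; in both the first count equals the number of bonds to hydrogen atoms; C4-H4, the one bond to hydrogen that breaks in the second reaction, stands beside one such mode that is missing at its saddle point; the first reaction has no bond to hydrogen that breaks and keeps every such mode. The first reaction's zero-point step has +0.9 from the modes above 2,500 cm-1 and -2.7 kcal/mol from all other modes together, the second's -4.7 and +1.4 kcal/mol: the part of the modes above 2,500 cm-1 is the lower in the second reaction. In this pair, as in 79 of 100 of its kind, the lower zero-point step is that of the reaction with a hydrogen among the atoms whose bonds form or break; here every pair of the kind is counted, whichever step leads, and only the two zero-point steps are compared. Stretches of bonds to hydrogen make up the modes above 2,500 cm-1; the second reaction's saddle point has one such stretch fewer than the reactant, that of the bond to hydrogen that breaks, and that stretch's zero-point energy comes off the barrier; the modes above 2,500 cm-1 put 5.6 kcal/mol between the two zero-point steps, and all other modes together close 4.1 kcal/mol of that gap again.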